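Across `CC(C)O/[C:1](=[C:9](\C)[O:2][C:4](C)=O)[C:8](C(F)(F)F)=[O:5]>>CC(C)O/[C:1]([C:9](C)=[O:2])=[C:8](\C(F)(F)F)[O:5][C:4](C)=O`, O5-C4 forms. In the same step, O2-C4 breaks. As drawn, from left to right, this step is a 1,5-shift of an acyl group between the two oxygens of an enol ester of a 1,3-dicarbonyl compound.

The reactant is an open-chain molecule with no ring, built on a chain of five atoms: O2, C9, C1, C8 and O5. At one end of this chain, O2 is an ester oxygen with two single bonds, one to C9 and one to the acetyl carbon C4. C4 carries a methyl group and its own carbonyl oxygen. C9 bears a methyl group as well as O2, and it is joined to C1 by the carbon-carbon double bond of the enol. C1 bears the oxygen of an isopropoxy group and has a single bond to C8. C8 is a ketone carbon: it bears a trifluoromethyl group and is doubly bonded to O5, the other end of the chain. In the reactant, O5 has no bond to C4.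

The exchange at C4 is accompanied by four changes of bond order along the chain. C8-C1 rises to a double bond and C9-O2 rises to a double bond, while O5-C8 drops to a single bond and C1-C9 drops to a single bond. The isopropoxy, methyl and trifluoromethyl groups stay on their carbons, no hydrogen atom changes its position, and the two sides of the reaction are isomers. In the product, O5 now carries the acetyl group, C8 is the enol carbon, bearing O5 and the trifluoromethyl group, and C9 is a ketone carbon, bearing its methyl group and doubly bonded to O2.

In this class one molecule passes through the saddle point; level, geometries and harmonic frequencies: B3LYP-D3(BJ)/def2-SVP; an ideal gas, 298.15 K, 1 atm; barriers count from the reactant at its lowest located minimum. The Gibbs free energy of activation is the electronic barrier plus the changes in zero-point energy and thermal enthalpy, plus the entropy term, which is minus the temperature times the change in entropy. This reaction's barrier: 15.5 kcal/mol in electronic energy, 15.7 kcal/mol in free energy; the correction is +0.2 kcal/mol. By itself the entropy term is +1.4 kcal/mol: on one molecule's way to the saddle point, translation and nearly all rotation stay as they were. Over 213 counted reactions of the class: a median of +0.7 kcal/mol, -0.2 kcal/mol to +1.6 kcal/mol for four in five; here it lies inside that range. Adding 0.7 kcal/mol to the electronic barrier of each of these reactions gave the one in free energy to within 0.9 kcal/mol in at least four cases in five: the margin to keep. 15.5 kcal/mol plus 0.7 kcal/mol makes 16.2 kcal/mol; computed: 15.7 kcal/mol; the gap, 0.5 kcal/mol, lies inside the margin.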